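Start with what sits on the atoms that react in `C[C:5](=[O:3])[C:6](c1cccnc1)=[C:9]=[O:1].C[C:7](C(F)(F)F)=[O:2]>>C[C:5]1=[C:6](c2cccnc2)[C:9](=[O:1])[O:2][C@:7](C)(C(F)(F)F)[O:3]1`. One partner, `C[C:5](=[O:3])[C:6](=[C:9]=[O:1])c1cccnc1`, has three carbons in a row, C5, C6 and C9, with a ketone at one end and a ketene at the other. C5 is the ketone carbon: it bears a methyl group and its oxygen O3. C6, the middle carbon, bears a pyridine ring, joined through a ring carbon, and one further ring carbon lies between that point of attachment and the ring nitrogen. C9 is the ketene carbon, doubly bonded to C6 and to O1, and it bears nothing else. The other partner, `C[C:7](=[O:2])C(F)(F)F`, is a ketone with two different groups on its carbonyl carbon C7: a methyl group and a trifluoromethyl group. O2 is its carbonyl oxygen. None of the reacting atoms carries a hydrogen.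

The step drawn here, read from left to right, is a [4+2] cycloaddition of an alpha-oxoketene with a carbonyl compound to a 1,3-dioxin-4-one.

Now the bonds, read off the two sides of the arrow. Two new bonds form, and each joins one partner to the other. O3-C7 forms between the ketone oxygen of the ketene molecule and the carbonyl carbon of its partner. C9-O2 forms between the ketene carbon and the carbonyl oxygen of that partner. No bond breaks as drawn; the other changes are changes of bond order. C7-O2 drops to a single bond, and C7 then carries four different groups: the methyl group, the trifluoromethyl group, O2 and O3. O3-C5 drops to a single bond as well. C5-C6 rises to a double bond, and C6-C9 drops to a single bond. The carbon-carbon double bond of the product therefore stands between C5 and C6, with the methyl group still on C5 and the pyridine ring still on C6. C9 stays a carbonyl carbon with O1, and now also holds O2. The product, `C[C:5]1=[C:6](c2cccnc2)[C:9](=[O:1])[O:2][C@:7](C)(C(F)(F)F)[O:3]1`, is a six-membered ring of four carbons and two oxygens. Going round it from C5, one meets C6, C9, O2, C7 and O3, and then C5 again.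

Energies are electronic, at B3LYP-D3(BJ)/def2-SVP in the gas phase, counted from the complex of the two partners; how far a bond has come means the share made of its change in Wiberg bond order between the path's two ends. 8.8 kcal/mol up to the saddle point, -23.4 kcal/mol from end to end of the path. The saddle point has O3-C7 at 2.05 Å (bond order 0.23) and C9-O2 at 2.07 Å (bond order 0.21). 24%: so far, on the mean, the two forming bonds have come at the saddle point; over 91 steps of the class, computed alike, the median is 24%, and the middle eight tenths run from 21% to 31%: this step lies inside that span. Cut in two at their median reaction energy, -23.1 kcal/mol, these steps part so: the more downhill half has its saddle points at a median of 23%, the other half at 27%: in this class the bonds have come less far at the saddle points of the more downhill steps; this step is of the more downhill half. Three classes computed alike, in the order of their median reaction energies, each with that median and with the median of how far the bonds have come at its saddle points: a 1,3-dipolar cycloaddition of a sulfine (a thiocarbonyl oxide) to an alkene, 449 steps: -32.0 kcal/mol, 37%; this step's class, 91 steps: -23.1 kcal/mol, 24%; a four-centre elimination of a hydrogen halide, 30 steps: +14.2 kcal/mol, 50%. Eight of ten or more of the steps of this step's class keep within 7 points of its median; allow for as much on a next step of the class; less far the more downhill that next step is. At the more reliable ωB97M-V/def2-TZVP the median reaction energy for the 1,3-dipolar cycloaddition of a sulfine to an alkene would be about -28 kcal/mol in place of -32.0 kcal/mol.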